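Let us start with what the forecaster can see, and what stays hidden from it. It sees the drawn reactant `CC(C)[C@@H:6]([CH:2]=[CH2:5])[O:9][C:8](C)=[CH2:4]` and the drawn product `CC(C)/[CH:6]=[CH:2]\[CH2:5][CH2:4][C:8](C)=[O:9]`, the bonds that change, and the question. It sees no energy, no length, no optimised structure.

We can read the same drawing ourselves. O9 links C6 to C8. C6 carries an isopropyl group and the vinyl group made of C2 and C5. C8 carries a methyl group and the methylene end C4. On the way to the product C4-C5 forms and O9-C6 breaks. C8-O9 rises to a double bond, and C6-C2 rises to a double bond. C4-C8 drops to a single bond, and C2-C5 drops to a single bond. What was an ether oxygen ends as the oxygen of a methyl ketone.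

Now the reasoning toward a barrier. The forecaster reasoned that the methyl group on C8 would steady a partial positive charge developing at that carbon, and that this would take something off the barrier. It reasoned that the isopropyl group on C6 would steady positive charge building there as the carbon-oxygen bond stretches. The forecaster thought that a pseudo-axial isopropyl group would cost something and would partly offset these gains. On balance it expected a barrier a shade under that of the unsubstituted parent ether.

On the geometry, the forecaster expected the new carbon-carbon bond to be still long at the saddle point. It expected the carbon-oxygen bond to be clearly stretched, since the isopropyl group should loosen it. The forecaster judged that breaking would be further on than making, and that the formation of the carbonyl group should make the reaction give off energy. From these two points it concluded that the transition state would be central.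

So much for the whiteboard; we turn to the optimised saddle point. There the reacting atoms form a ring of six, a chair, and the structure has a single imaginary frequency of 407i cm-1. We look at the new carbon-carbon bond and find C4-C5 measuring 2.37 Å at the transition state. The forecast of 2.25 Å for C4-C5 was 0.12 Å too short, which counts as a hit. For scale, the finished bond is C4-C5 measuring 1.55 Å at the product end of the path. The ether bond starts as O9-C6 measuring 1.44 Å at the reactant end of the path, and at the saddle point we find O9-C6 measuring 1.95 Å at the transition state. On that second length, the forecast of 2.00 Å for O9-C6 was 0.05 Å too long, which counts as a hit.

How far have the two bonds come? A convention is needed here: by bond order is meant the Wiberg bond order in the IAO basis, by charge the IAO charge, at B3LYP-D3(BJ)/def2-SVP. In these terms, C4-C5 has covered 30% of the way to its product bond order at the transition state, and O9-C6 has covered 55% of the way to its product bond order. As a mean, the two forming and breaking bonds have made 43% of their change in bond order on average. Regarding where the saddle point sits along the way, the blind forecast that the transition state would be central holds: the saddle point is central.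

That leaves the energies, and again we fix the convention before we write anything on the board: barriers are counted from the reactant at its lowest located minimum; unless something else is named they are given in free energy (harmonic, 1 atm), in the gas phase, at ωB97X-D/def2-TZVP//B3LYP-D3(BJ)/def2-SVP. The overall change from ether to ketone comes out as a reaction energy of -22.7 kcal/mol in free energy (harmonic, 1 atm) between the separate, relaxed molecules of the two sides at ωB97X-D/def2-TZVP//B3LYP-D3(BJ)/def2-SVP in the gas phase. For the climb, the functional matters to what we write down. One of the levels yields a 27.0 kcal/mol barrier in free energy (harmonic, 1 atm) above the reactant at its lowest located minimum at B3LYP-D3(BJ)/def2-TZVP//B3LYP-D3(BJ)/def2-SVP in the gas phase. Another yields a 34.0 kcal/mol barrier in free energy (harmonic, 1 atm) above the reactant at its lowest located minimum at M06-2X/6-311+G(d,p)//B3LYP-D3(BJ)/def2-SVP in the gas phase. At our reference level the calculation gives a 33.7 kcal/mol barrier in free energy (harmonic, 1 atm) above the reactant at its lowest located minimum at ωB97X-D/def2-TZVP//B3LYP-D3(BJ)/def2-SVP in the gas phase. The blind forecast of 27.0 kcal/mol for the barrier in free energy (harmonic, 1 atm) above the reactant at its lowest located minimum at ωB97X-D/def2-TZVP//B3LYP-D3(BJ)/def2-SVP in the gas phase was 6.7 kcal/mol too low.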